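Read as drawn, `c1c[cH:9][n:2][nH]1>>c1[cH+][nH][nH:2][c-:9]1` places C9, a ring carbon bearing the hydrogen H9, directly beside N2, a ring nitrogen bearing no hydrogen. What changes in this step is this: a hydrogen-nitrogen bond forms and a carbon-hydrogen bond breaks; the class of this step holds steps that start from one molecule, taken from two public data sets and computed anew, that share one pattern of such changes with it. The sorting looks at the changing bonds and at which of them share an atom, at nothing beyond in the molecule; the members hold up to 9 non-hydrogen atoms. The reactant `c1[cH:9][n:2][nH]c1` is pyrazole, a neutral five-membered ring of three carbon atoms and two bonded nitrogen atoms. N2 has C9 as one ring neighbour and, as the other, the second ring nitrogen, which carries a hydrogen of its own. C9 has an unlabelled ring carbon as its further neighbour, and that carbon bears one hydrogen. The bond between C9 and N2 joins the two atoms that exchange the hydrogen: C9-H9 breaks and N2-H9 forms in the same step, and H9 is the one atom common to both bonds. No other molecule takes part, so reactant and product are isomers. The product `[c-:9]1c[cH+][nH][nH:2]1` is new in three respects: N2 bears the former H9, which gives both ring nitrogens a hydrogen; C9 bears no hydrogen and carries a formal negative charge; and the ring carbon bonded to the unlabelled nitrogen carries a formal positive charge. The two formal charges cancel, and the product as drawn is neutral overall. One level throughout, B3LYP-D3(BJ)/def2-SVP, geometries and harmonic frequencies included; 298.15 K, an ideal gas at 1 atm; in this class one molecule passes through the saddle point; each barrier is taken from the minimum at the reactant end of the path. A free energy of activation holds more than the electronic barrier: the changes in zero-point energy and thermal enthalpy, and the entropy change times minus the temperature. This step's barrier is 82.8 kcal/mol in electronic energy and 78.6 kcal/mol in free energy: a correction of -4.2 kcal/mol. A lone molecule gives up neither its translation nor much of its rotation on the way up, so the entropy term stays small: -0.1 kcal/mol. Among 197 steps of this class the correction runs from -4.4 kcal/mol to -3.0 kcal/mol in four cases of five, with -3.7 kcal/mol as its median; the step told here lies inside that range. With 3.7 kcal/mol taken off, the electronic barrier met the barrier in free energy within 0.7 kcal/mol in at least four of five counted steps; the same serves for a further step of the class. Tried on this step: 82.8 kcal/mol with 3.7 kcal/mol taken off comes to 79.1 kcal/mol; the calculation gives 78.6 kcal/mol: 0.5 kcal/mol off, inside the margin.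

How often such an estimate holds was counted on some computed cases of the class; for further cases it may hold less often.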